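Draw `Cl[C:10]1=[CH:1][C:5](=[O:8])[C:2](=[O:3])[O:9]1` and look at what sits around the atoms that react. You have a five-membered ring. What stands on its atoms? C2 carries the carbonyl oxygen O3 and is bonded to the ring oxygen O9 and to C5. C5 carries a carbonyl oxygen of its own, O8, which gives you two neighbouring carbonyl groups. C10 carries the chlorine, is bonded to O9 and has a double bond to C1, the one ring carbon with a hydrogen.

Now compare that with the products, `[O:8]=[C:5]=[CH:1][C:10](=[O:9])Cl` and `[C-:2]#[O+:3]`. What has to happen? Two bonds break, O9-C2 and C2-C5. Both are bonds of C2, so C2 leaves the ring with O3 as carbon monoxide. And what stays behind? An open chain: O9-C10 rises to a double bond, C1-C10 drops to a single bond, and C5-C1 rises to a double bond, while in the departing carbon monoxide C2-O3 rises to a triple bond. C5 keeps O8, and the chlorine stays on C10.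

The saddle point of this step and the minima on both sides were optimised at B3LYP-D3(BJ)/def2-SVP. Every other level here is a single point on those geometries. How high is the barrier, then, and how far does the number differ from level to level? What follows is electronic energy at B3LYP-D3(BJ)/def2-SVP in the gas phase wherever nothing else is named, with each barrier counted from the reactant at its lowest located minimum.

Begin with the level that differs from the geometry's own in its basis set alone: in electronic energy in the gas phase, the change from B3LYP-D3(BJ)/def2-SVP to B3LYP-D3(BJ)/def2-TZVP//B3LYP-D3(BJ)/def2-SVP lowers the barrier, counted from the reactant at its lowest located minimum, by 3.2 kcal/mol. Next come the two levels that carry another functional and another basis set, taken one at a time. What does the first of them do? In electronic energy in the gas phase, the change from B3LYP-D3(BJ)/def2-SVP to M06-2X/6-311+G(d,p)//B3LYP-D3(BJ)/def2-SVP moves the barrier, counted from the reactant at its lowest located minimum, by 0.3 kcal/mol, which counts as about the same. And the second? In electronic energy in the gas phase, the change from B3LYP-D3(BJ)/def2-SVP to ωB97X-D/6-311+G(d,p)//B3LYP-D3(BJ)/def2-SVP moves the barrier, counted from the reactant at its lowest located minimum, by 0.6 kcal/mol, which counts as about the same.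

Those are the shifts. How high is the barrier itself at each level? The barrier in electronic energy above the reactant at its lowest located minimum in the gas phase, always with the saddle point and the minima on both sides as optimised at B3LYP-D3(BJ)/def2-SVP, comes to 17.6 kcal/mol at B3LYP-D3(BJ)/def2-SVP, 14.4 kcal/mol at B3LYP-D3(BJ)/def2-TZVP, 17.9 kcal/mol at M06-2X/6-311+G(d,p) and 18.3 kcal/mol at ωB97X-D/6-311+G(d,p).

Now turn to the two ends of the step, with `O=C1C=C(Cl)OC1=O` on one side and the two separate product molecules on the other. What lies between them? The calculation puts the step at a reaction energy of 7.3 kcal/mol in electronic energy between the separate, relaxed molecules of the two sides at B3LYP-D3(BJ)/def2-SVP in the gas phase. Next, in the same order of levels, you have a reaction energy of 1.2 kcal/mol in electronic energy between the separate, relaxed molecules of the two sides at B3LYP-D3(BJ)/def2-TZVP//B3LYP-D3(BJ)/def2-SVP in the gas phase. Then comes a reaction energy of 0.7 kcal/mol in electronic energy between the separate, relaxed molecules of the two sides at M06-2X/6-311+G(d,p)//B3LYP-D3(BJ)/def2-SVP in the gas phase. The last of the four is a reaction energy of 2.4 kcal/mol in electronic energy between the separate, relaxed molecules of the two sides at ωB97X-D/6-311+G(d,p)//B3LYP-D3(BJ)/def2-SVP in the gas phase.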